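On seeing `n1(C)c([n:4]c2oc(C#CCCCC)cc2c1)=O.C[CH2:6][Br:1]>>o1c(cc2c1[n+:4](c(=O)n(c2)C)[CH2:6]C)C#CCCCC.[Br-:1]`, the forecaster thought of charge: two neutral molecules would have to become a cation and an anion. The drawing shows an SN2 attack on an alkyl halide by a pyridine-type nitrogen. In the drawing N4 is the ring nitrogen between the carbonyl carbon and a ring-fusion carbon, C6 is the methylene carbon of the bromoethane, N4-C6 forms and C6-Br1 breaks. In the product N4 bears the ethyl group and a formal positive charge, and bromide is the anion.

The forecaster reasoned that this separation of charge would be costly, with nothing to stabilise the developing ions. That cost should go into the barrier. The transition state should be late, with much of the charge transfer complete. N4 was thought to be a poor nucleophile next to the ring carbonyl and the furan carbon bearing oxygen. The forecaster argued that alkylation would disturb the delocalisation of the ring. It expected the conjugated system and the alkynyl arm to spread the positive charge and to give some relief. The forecaster judged that the methyl branch at C6 would make this carbon react more slowly than a methyl halide. Bromide should be a decent leaving group and should get little help. The forecaster assumed that bringing two molecules together would add a free-energy cost to the electronic barrier. For the geometry the forecaster concluded that lateness would stretch C6-Br1 well beyond its normal length. It expected N4-C6 to be fairly short and clearly longer than the final bond.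

Both geometries and energies stem from OrbMol v2, which is a neural network potential. The measure is gas-phase free energy (298 K, 1 atm, low modes treated after Grimme), from the separated molecules, unless noted. The calculation finds a barrier of 44.7 kcal/mol. The blind forecast of 39.0 kcal/mol for the barrier turned out 5.7 kcal/mol too low. The path began from a single initial conformer.

Wiberg bond orders and charges come from GFN2-xTB. The transition state carries an N4-C6 bond order of 0.39 at the saddle and a C6-Br1 bond order of 0.43. Turning to the breaking bond, the reactant has a C6-Br1 distance of 1.96 Å at the path's start, and the transition state shows a C6-Br1 length of 2.61 Å in the transition structure. The forecast of 2.60 Å for C6-Br1 lay 0.01 Å too short. For the forming bond, the product has N4-C6 measuring 1.47 Å at the path's end, and the transition state shows N4-C6 at 1.94 Å at the saddle point. The guess of 2.00 Å for N4-C6 ended up 0.06 Å too long. The potential imitates ωB97M-V in def2-TZVPD.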